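What can the drawings alone tell us? Here they are: `c1c2c(c3[c:6]c(OC[CH:7]=[CH2:9])c4nc(N(CCC)CCC)[nH]c(=O)c4c3o2)ccc1>>c12c3c(oc1cccc2)c1c([nH]c(N(CCC)CCC)nc1c1[c:6]3[CH2:9][CH:7]CO1)=O`. C6 is a ring carbon that carries neither hydrogen nor substituent, and it is the radical centre of the reactant. One neighbour of C6 is a ring carbon of the fused furan ring. The other neighbour bears the oxygen of the allyl group, and that oxygen holds a methylene group. This methylene is joined to C7, which is double-bonded to the terminal methylene carbon C9. Further off, a fused nitrogen ring carries a dipropylamino group, a carbonyl group and a ring nitrogen bearing hydrogen.

The change drawn is an attack of an aryl radical on an allyl group that closes a six-membered ring.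

What has to change? A new bond, C9-C6, forms, and C9-C7 drops to a single bond. In the product, C9 is a methylene group between C6 and C7, and C7 is the radical centre. What must be known next is how each of these bonds measures up in each structure. For the double bond of the reactant, the computation yields C9-C7 of length 1.32 Å at the path's start. And at the transition state, how long are the forming bond and the double bond? The answer is C9-C6 measuring 2.31 Å in the transition structure, with a C9-C7 separation of 1.35 Å in the transition state. Set beside these stands C9-C6 measuring 1.51 Å at the product end, with a C9-C7 distance of 1.48 Å in the path's last minimum.

Lengths say nothing about energy, so two questions stay open: what is the barrier, and where does the step finish? On the energies, the zero is the path's first minimum, in gas-phase electronic energy. OrbMol v2 (a neural network potential) produced geometries and energies. The calculation arrives at a barrier that comes to 6.8 kcal/mol. For the whole step there is a reaction energy that comes to -38.9 kcal/mol from one end of the path to the other. One initial conformer lies behind the barrier. The potential imitates ωB97M-V in def2-TZVPD.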